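`C[S@+]([O-])c1cc(F)[c:2]([NH:4][C:5](C2=[N:3]OC3(CCN(c4nc(-c5ccccc5)no4)CC3)C2)=[O:1])cc1F`
`[NH:9]([c:12]1c2CN(Cc2n(C(=O)C)n1)S(=O)(N(C)C)=O)[C:8]([c:11]1ccccc1)=[O:10]`

The moving part is an amide carbon-nitrogen bond: a carbonyl carbon joined to a nitrogen that carries a hydrogen and an aromatic ring carbon. It is C5-N4 in `C[S@+]([O-])c1cc(F)[c:2]([NH:4][C:5](C2=[N:3]OC3(CCN(c4nc(-c5ccccc5)no4)CC3)C2)=[O:1])cc1F` (compound P) and C8-N9 in `[NH:9]([c:12]1c2CN(Cc2n(C(=O)C)n1)S(=O)(N(C)C)=O)[C:8]([c:11]1ccccc1)=[O:10]` (compound Q). Each shows a turn about the carbon-nitrogen bond of an N-aryl amide. Alike in the two drawings are the carbonyl oxygen, O1 on C5 and O10 on C8, and the hydrogen on nitrogen, H4 on N4 and H9 on N9. The differences lie on both flanks of the axis. On the nitrogen side, C2 belongs to a difluorinated benzene ring, with a fluorine on a carbon next to C2, whereas C12 belongs to a pyrazole ring fused to a nitrogen-containing ring. On the carbonyl side, C5 bears an isoxazoline ring through the carbon double-bonded to N3, whereas C8 bears C11 of an unsubstituted phenyl ring. Both energies and geometries were taken from a neural network potential, OrbMol v2. Each path is followed through the orientation of the groups about the amide axis. In the first minimum C2 of compound P stands on the side of O1, and in the second minimum H4 does. In the first minimum C5-N4 of compound P is 1.36 Å, at the saddle point 1.44 Å, in the second minimum 1.37 Å. The ring nitrogen N3 serves as the contact partner of H4 on the amide nitrogen. The contact H4···N3 of compound P reads 3.3 Å in the transition structure, against 2.3 Å in the first minimum and 3.8 Å in the second minimum. C2-N4 of compound P turns as well on the way. The benzoyl unit of the other amide places C11 of the phenyl ring on the carbonyl carbon. In the first minimum C12 of compound Q stands on the side of O10, and in the second minimum H9 does. C8-N9 of compound Q goes from 1.37 Å in the first minimum to 1.45 Å at the transition state and to 1.38 Å in the second minimum. C8-C11 of compound Q turns as well on the way. The potential was built to copy ωB97M-V/def2-TZVPD. The same model serves both structures. One way over the top was computed for each molecule, and others may exist. The energies follow for each path in turn. The measure is gas-phase electronic energy, from the first minimum. The rotation in the fluorinated amide demands a climb of 19.1 kcal/mol to the saddle point for compound P. Each barrier comes from one starting conformer only. The step of compound P ends 6.1 kcal/mol above its start. The pyrazole amide, in turn, presents a barrier of 13.9 kcal/mol for compound Q. Counted from the start, the final form of compound Q is 1.5 kcal/mol higher. From compound Q to compound P the barrier goes up by 5.2 kcal/mol. The drawings carry a fluorinated benzene ring at C2 and a pyrazole ring at C12, an isoxazoline ring at C5 and a phenyl ring at C8. These are different molecules, so a gap in barrier need not come from the axis alone.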